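Which groups sit at the reacting atoms of this step, and which bonds change between them?

Begin with the drawing: `C/[N+:8]([CH2-:7])=[CH:2]/[C:4](C)=O.CO/[CH:6]=[CH:9]/C>>CO[C@@H:6]1[C@H:2]([C:4](C)=O)[N:8](C)[CH2:7][C@H:9]1C`.

The step drawn here, read from left to right, is a 1,3-dipolar cycloaddition of an azomethine ylide to an alkene.

In the ylide `[CH2-:7]/[N+:8](C)=[CH:2]\[C:4](C)=O`, N8 carries a methyl group and the formal positive charge, and it is joined to both reacting carbons. C7 is a methylene end with the formal negative charge. C2 bears one hydrogen and is double-bonded to N8; next to it stands C4, the carbonyl carbon of an acetyl group. In the alkene `C/[CH:9]=[CH:6]/OC`, C6 bears a methoxy group and one hydrogen, C9 bears a methyl group and one hydrogen, and the two groups stand trans across the double bond C6-C9.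

Two bonds form: C2-C6 joins the acetyl-bearing carbon of the ylide to the methoxy-bearing carbon of the alkene, and C7-C9 joins the methylene end to the methyl-bearing carbon. C6-C9 and C2-N8 each drop to a single bond. The product `CO[C@H:6]1[C@H:9](C)[CH2:7][N:8](C)[C@H:2]1[C:4](C)=O` is a five-membered ring of N8, C2, C6, C9 and C7, in which N8 is a neutral nitrogen and no formal charge remains.

In this class two molecules meet at the saddle point; its barriers here are measured from the separated molecules, at B3LYP-D3(BJ)/def2-SVP, gas phase, on that level's own geometries and harmonic frequencies. This step's numbers are for its endo transition state, which lies above the exo one. Endo and exo go by the alkene's methyl group here, and not by its ether group. To the electronic barrier is added the change in zero-point energy, the energy that a molecule's vibrations keep even at absolute zero. A barrier of 4.6 kcal/mol with zero-point energy stands beside this step's electronic barrier of 3.0 kcal/mol: the correction is +1.6 kcal/mol. Over 170 counted steps of the class: a median correction of +1.5 kcal/mol, +1.1 kcal/mol to +1.9 kcal/mol for four in five; this step's correction lies inside that range. Add 1.5 kcal/mol to a further step's electronic barrier to estimate its barrier with zero-point energy; of the class's counted steps at least four in five lay within the margin, 0.4 kcal/mol. For this step the sum is 4.5 kcal/mol, the computed barrier 4.6 kcal/mol: a gap of 0.1 kcal/mol, inside the margin.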